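As drawn, `C[C@:4]1(c2cc(F)cc(F)c2)[CH:2]=[CH:3][O:6]1>>C/[C:4](c1cc(F)cc(F)c1)=[CH:2]/[CH:3]=[O:6]` places both substituents of the ring on one atom: C4 bears a methyl group and a difluorophenyl group, while C2 and C3 each carry one hydrogen. The two fluorine atoms stand on the phenyl ring, outside the reacting framework. The ring of the reactant has four members, with oxygen as one of them. On the right of the arrow the ring is gone: C4 keeps both of its groups and is doubly bonded to C2, and C3 now ends the chain as an aldehyde group.

Reading across the arrow, O6-C4 breaks, O6-C3 rises to a double bond, C2-C4 rises to a double bond and C3-C2 drops to a single bond. The step drawn here, read from left to right, is a four-electron ring opening of a 2H-oxete.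

Four bonds are therefore in play, and several questions are open. Does anything intervene between the two ends? How far has the ring bond stretched at the top of the path, and how far has each of the other three bonds moved? Does the oxygen take up charge as it parts from C4? How high is the climb, and where does the step end?

On the shape of the path, the path has a single stage. The optimised structures have O6-C4 measuring 1.48 Å at the reactant end of the path and O6-C4 measuring 2.07 Å at the transition state, and the saddle point carries a single imaginary frequency of 539i cm-1.

Distance alone leaves the extent of bonding open, and bond orders supply that measure: the bond orders are of Wiberg's kind, in the IAO basis and the charges are IAO charges, at B3LYP-D3(BJ)/def2-SVP. The ring bond that opens has an O6-C4 bond order of 0.41 at the transition state, and O6-C4 has made 58% of its change in bond order. The remaining three bonds show an O6-C3 bond order of 1.38, a C2-C4 bond order of 1.16 and a C3-C2 bond order of 1.53. This is a central transition state.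

The charges answer the question about the oxygen. The calculation assigns a charge of -0.38 e on O6 at the reactant end of the path and a charge of -0.46 e on O6 at the transition state. At the other end of the opening bond, the computed values are a charge of 0.25 e on C4 at the reactant end of the path and a charge of 0.25 e on C4 at the transition state.

The energies come next, and their convention needs stating: unless something else is named, an energy here is an electronic energy with zero-point energy at ωB97M-V/def2-TZVP on geometries from B3LYP-D3(BJ)/def2-SVP in the gas phase, and a barrier is counted from the minimum at the reactant end of the path. For the height of the climb, in the calculation, keeping the structures of the saddle point and of the minima on both sides as B3LYP-D3(BJ)/def2-SVP gave them, the barrier in electronic energy with zero-point energy above the minimum at the reactant end of the path in the gas phase is 20.4 kcal/mol at B3LYP-D3(BJ)/def2-SVP, 27.9 kcal/mol at M06-2X/def2-TZVP, 22.6 kcal/mol at PBE0-D3(BJ)/def2-TZVP, 24.4 kcal/mol at ωB97X-D/6-311+G(d,p) and 25.1 kcal/mol at ωB97M-V/def2-TZVP. One further computed comparison concerns the surroundings: going from the gas phase to a conductor-like polarizable continuum model of acetonitrile at B3LYP-D3(BJ)/def2-SVP, in electronic energy, lowers the barrier, counted from the reactant at its lowest located minimum, by 2.1 kcal/mol. The step closes with a -21.0 kcal/mol reaction energy in electronic energy with zero-point energy between the minima at the two ends of the path at ωB97M-V/def2-TZVP//B3LYP-D3(BJ)/def2-SVP in the gas phase.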